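Let me start from the drawings. The first reaction is `C[CH:9]=[CH2:6].CC[C:1](=O)[C:2]#N>>CC[C:1](=O)[CH2:6][CH:9](C)[C:2]#N`, and the second reaction is `CCC[NH2:8].[H]/[N:7]=[N:10]\[H]>>CCC[NH:8][NH:10][NH2:7]`. Of propene adding across the bond between the carbonyl carbon and the cyano carbon of propanoyl cyanide, and propylamine adding across the nitrogen-nitrogen double bond of diazene, which has the higher barrier, in electronic energy and in free energy, and by how much?

I start with the first reaction. Propene is a three-carbon alkene. C6 is its terminal methylene carbon. C9 is the inner alkene carbon, and it bears the methyl group. The acyl partner is propanoyl cyanide. C1 is its carbonyl carbon, with an oxygen and an ethyl group on it. C2 is the carbon of the cyano group, bonded straight to C1.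

Now I read across the arrow. C1 still bears the oxygen and the ethyl group, and its new neighbour is C6. C2 has moved, and the cyano group now stands on C9. I write the changes down one at a time. The bond C9-C2 forms. The bond C6-C1 forms. The bond C1-C2 breaks. The double bond C9-C6 drops to a single bond. That makes two bonds formed, one broken and one double bond gone. The reacting atoms form a ring of four atoms in the transition state: C1, C2, C9 and C6.

What is there at the end that was not there at the start? The carbonyl group is still drawn, so the product is a ketone. It now has a methylene group, C6, next to the carbonyl carbon. C9 bears four different groups: a hydrogen, the methyl group, the cyano group and that methylene carbon. I check the atom balance. Seven carbons, one oxygen and one nitrogen go in, and I count the same in the product. The triple bond of the cyano group is drawn on both sides of the arrow. The ethyl group and the methyl group ride along unchanged.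

Now the second reaction. Propylamine bears its propyl group on N8, and N8 has two hydrogens. H8 is one of them. Diazene is a pair of nitrogens, N7 and N10, joined by a double bond, each with a hydrogen of its own.

Across the arrow, N8 keeps the propyl group and one hydrogen, and its new neighbour is N10. H8 has gone over to N7. Again I write the changes down. The bond N7-H8 forms. The bond N10-N8 forms. The bond N8-H8 breaks. The double bond N10-N7 drops to a single bond. Here too I count two bonds formed, one broken and one double bond gone. The reacting atoms form a ring of four atoms in the transition state: H8, N7, N10 and N8.

At the end there is a chain of three nitrogens on the propyl group, joined by single bonds. N7 closes the chain with two hydrogens, H8 among them. N10 and N8 have one hydrogen each. I check the atom balance here too. Three carbons and three nitrogens go in, and I count the same in the product.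

Now I lay the two drawings next to each other. They share a shape of change. In each, a double bond ends up single, and the two ends of a broken bond land on its two atoms. The atoms themselves are another matter, and much else separates the two reactions. The first reaction builds on carbon, and the group that travels is a cyano group. The second reaction builds on nitrogen, and the atom that travels is a hydrogen. The first reaction's product carries a carbonyl group and a cyano group, and the second reaction's product carries a run of nitrogens.

Where the bonds to hydrogen sit in the two drawings is my next check, and I find that one or more of the bonds that form or break in the second reaction end at a hydrogen atom, in the first reaction none does; both start from two molecules and end as one; the two are paired because their electronic barriers lie within 5.0 kcal/mol, their heavy atoms within three, they share no molecule and are not of one class.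

All barriers here stand at ωB97M-V/def2-TZVP on geometries from B3LYP-D3(BJ)/def2-SVP in the gas phase; each barrier is counted from the separated molecules. Zero-point and thermal terms come from a frequency calculation at B3LYP-D3(BJ)/def2-SVP, at 298.15 K.

For the first reaction, in kcal/mol: 48.7 in electronic energy, 49.7 with zero-point energy, 48.9 as an enthalpy, 62.6 as a free energy (harmonic, 1 atm), 60.8 as a free energy (low modes after Grimme, 1 M).

For the second reaction, in kcal/mol: 53.5 in electronic energy, 53.5 with zero-point energy, 52.3 as an enthalpy, 64.4 as a free energy (harmonic, 1 atm), 62.7 as a free energy (low modes after Grimme, 1 M).

At 298.15 K a move of the standard state from 1 atm to 1 M takes 1.9 kcal/mol (RT ln 24.46) off both free-energy barriers: two molecules become one saddle point in each reaction. Apart from the standard state, the last step moves the first reaction's barrier by about 0.0 and the second's by about +0.1 kcal/mol: the low modes' treatment after Grimme.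

The second reaction's barrier is the higher in both: by 4.8 kcal/mol in electronic energy and by 1.9 kcal/mol in free energy (low modes after Grimme, 1 M), a gap narrower by 2.9 kcal/mol. Step by step, the first reaction's barrier less the second's changes by +1.0 with zero-point energy, by +0.4 on the way to enthalpy, by +1.6 on the way to free energy and by -0.1 kcal/mol in the last step; a plus raises the first reaction's barrier against the second's. No other step moves the gap as far as the step to free energy does; among pairs of this kind (a hydrogen at the changing bonds in one reaction alone; both from two molecules to one) chosen as this one is, computed alike, in which one step leads at all, it is that step in 42 of every 100. From enthalpy to free energy (harmonic, 1 atm) the first reaction's barrier shifts by +13.7 and the second reaction's by +12.1 kcal/mol; 1.6 kcal/mol lies between the two steps, and the higher one is the first reaction's. The first reaction: translation +10.7, rotation +5.8, vibrations -2.8 kcal/mol: together the step of +13.7 kcal/mol from enthalpy to free energy (harmonic, 1 atm). The second reaction: translation +10.4, rotation +4.0, vibrations -2.3 kcal/mol: together the step of +12.1 kcal/mol from enthalpy to free energy (harmonic, 1 atm). The gap between the two steps comes from the motion of whole molecules (translation and rotation), 2.1 kcal/mol; 0.5 kcal/mol of it is taken back by the vibrations; the larger of the two differences comes from the motion of whole molecules in 82 of 100 pairs of this kind in which this step leads. The zero-point step is the lower where a hydrogen is among the atoms whose bonds form or break, as in 67 of 100 pairs of this kind; here every pair of the kind is counted, whichever step leads, and only the two zero-point steps are compared.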